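In `Cc1ccc([C:9]#[N+:2][CH2-:1])cc1.CN(C)[C:4]#[N:3]>>Cc1ccc([C:9]2=[N:2][CH2:1][N:3]=[C:4]2N(C)C)cc1`, the bonds to be made are C9-C4 and C1-N3. The drawing shows no bond broken outright. C4-N3 drops to a double bond, and the triple bond between C9 and N2 on the left is a double bond on the right.

The step drawn here, read from left to right, is a 1,3-dipolar cycloaddition of a nitrile ylide to a cyano group.

What are the two molecules? The first, `Cc1ccc([C:9]#[N+:2][CH2-:1])cc1`, is the nitrile ylide. Its reacting chain runs from C9 through N2 to C1. A triple bond joins C9 to N2, N2 carries the formal positive charge, and C1 is a methylene end with the formal negative charge. C9 bears a benzene ring with a methyl group para to C9. The second molecule, `CN(C)[C:4]#[N:3]`, holds the cyano group, with C4 triple-bonded to N3. C4 bears a dimethylamino group, and N3 is a terminal nitrogen with no substituent.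

What becomes of the formal charges? The product is drawn with none, on N2 or on C1.

What is new in the product? `Cc1ccc([C:9]2=[N:2][CH2:1][N:3]=[C:4]2N(C)C)cc1` contains a five-membered ring made up of C9, N2, C1, N3 and C4. C9 is now bonded to C4 and bears the methyl-substituted benzene ring. C4 bears the dimethylamino group and sits in the ring between C9 and N3. C1 is a ring methylene standing between the two nitrogens N2 and N3.

Measured from the separated molecules, the two barriers share one level, B3LYP-D3(BJ)/def2-SVP, which also gave geometries and harmonic frequencies; each gas counts as ideal, 1 atm, 298.15 K; in this class two molecules meet at the saddle point.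

Three terms lead from the electronic barrier to the free energy of activation: zero-point energy, thermal enthalpy, and minus the temperature times the entropy, each as a change.

This step's barrier: 5.4 kcal/mol in electronic energy, 18.5 kcal/mol in free energy; the correction is +13.1 kcal/mol.

The entropy term alone comes to +12.4 kcal/mol: at the saddle point two molecules move as one unit, and free motion has turned into vibration.

The corrections of 34 counted steps of the class have a median of +13.3 kcal/mol; four fifths lie from +12.7 kcal/mol to +14.2 kcal/mol; the step told here lies inside that range.

The rule to carry over: electronic barrier plus 13.3 kcal/mol gives the barrier in free energy, within 0.9 kcal/mol for at least four in five counted steps.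

5.4 kcal/mol plus 13.3 kcal/mol makes 18.7 kcal/mol; computed: 18.5 kcal/mol; the gap, 0.2 kcal/mol, lies inside the margin.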